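Bonds to account for in `CC[n:5]1[n:7][c:6](-c2cccnc2)[o:9][c:1]1=O>>CC[N-:5][N+:7]#[C:6]c1cccnc1.O=[C:1]=[O:9]`: C6-O9 and N5-C1 are the two that break, and the drawing has no bond between a new pair of atoms. The step drawn here, read from left to right, is a loss of carbon dioxide from a 1,3,4-oxadiazol-2(3H)-one to a nitrile imine. On the left stands one molecule, `CC[n:5]1[n:7][c:6](-c2cccnc2)[o:9][c:1]1=O`, a five-membered ring of N5, N7, C6, O9 and C1. C1 is the ring carbonyl carbon, bonded to N5 and O9 and carrying the exocyclic oxygen. N5 bears an ethyl group; C6 bears a pyridine ring, attached through a carbon two bonds from the pyridine nitrogen. On the right stand two molecules. One is `CC[N-:5][N+:7]#[C:6]c1cccnc1`, an open chain with the ethyl group on N5, then N7, then C6, then the pyridine ring. N5 carries a formal negative charge, N7 a formal positive charge, and C6-N7 is drawn as a triple bond. The other is `O=[C:1]=[O:9]`, built from C1, its exocyclic oxygen and O9. C1-O9 rises to a double bond. N5 ends with two neighbours, the ethyl carbon and N7. All energies are electronic energies in the gas phase; one set of geometries, optimised at B3LYP-D3(BJ)/def2-SVP, serves both levels; by reaction energy is meant the difference between the separate, relaxed molecules of the two sides. At B3LYP/def2-SVP this step's reaction energy is 45.3 kcal/mol; at B3LYP-D3(BJ)/def2-SVP it is 49.6 kcal/mol: the reaction energy shifts by +4.3 kcal/mol. Among the 111 steps counted for this class, the same change of level shifts the reaction energy by +4.6 kcal/mol in the median, by +3.9 kcal/mol to +5.1 kcal/mol in eight of ten; this step is among those counted and lies inside that span. For a further step in this class, add 4.6 kcal/mol to the value at B3LYP/def2-SVP, and the result estimates that step's reaction energy at B3LYP-D3(BJ)/def2-SVP; 0.7 kcal/mol is the margin (how far that span reaches from its median); the margin tells how well the one level can stand in for the other in this class, not how accurate either is. On this step: 45.3 kcal/mol plus 4.6 kcal/mol gives 49.9 kcal/mol; the calculation at B3LYP-D3(BJ)/def2-SVP has 49.6 kcal/mol, a gap of 0.3 kcal/mol, inside the margin.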